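Student: Which bonds change across `CS[C:1]1=[C:3](C)[C@@H:11]2[C:6](C)=[CH:7][C@H:4]1[C:5](=O)[O:9]2>>CS[c:1]1[cH:4][cH:7][c:6](C)[cH:11][c:3]1C.O=[C:5]=[O:9]`, and what is each molecule in it?

Tutor: The bonds to break are C4-C5 and C11-O9. The step drawn here, read from left to right, is a retro-Diels-Alder loss of carbon dioxide from the bicyclic adduct of a 2-pyrone and an alkyne.

The reactant is one bicyclic molecule built on a six-membered carbon ring. That ring runs through C1, C3, C11, C6, C7 and C4, and a bridge of C5 and O9 spans C4 and C11, making a cyclic ester with a carbonyl oxygen on C5. C1-C3 and C7-C6 are drawn as double bonds. C1 bears a methylthio group, while C3 and C6 each bear a methyl group. The bridge ends differ: C4 carries a hydrogen and is bonded to C1 and C7, and C11 carries a hydrogen and is bonded to C3 and C6.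

The right side holds two separate molecules and joins no pair of atoms that stands apart on the left. One is carbon dioxide, made of C5, O9 and the carbonyl oxygen, and O9-C5 rises to a double bond. The other is a methyl aryl sulfide whose benzene ring is made of the six ring carbons. The methyl on C3 stands ortho to the sulfur, and the methyl on C6 stands para to it. C4-C7, C4-C1, C6-C11 and C11-C3 gain double-bond character in that ring, and C1-C3 and C7-C6 become ring bonds of it.

Electronic energies in the gas phase are used throughout; a reaction energy is the difference between the separate, relaxed molecules of the two sides; the geometries come from B3LYP-D3(BJ)/def2-SVP and stay the same at both levels.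

At B3LYP/def2-SVP this step's reaction energy is -48.5 kcal/mol; at B3LYP-D3(BJ)/def2-SVP it is -42.9 kcal/mol: the reaction energy shifts by +5.6 kcal/mol.

For this class (367 counted steps), the median shift is +5.7 kcal/mol, with eight of ten between +5.4 kcal/mol and +6.4 kcal/mol; among those counted, this step lies inside that span.

On a further step of the class, the estimate of the reaction energy at B3LYP-D3(BJ)/def2-SVP is the value at B3LYP/def2-SVP plus 5.7 kcal/mol; the margin is 0.7 kcal/mol, as far as that span reaches from the median; such a margin covers the move from one level to the other and says nothing of the error left at the second.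

This step by the rule: -48.5 kcal/mol plus 5.7 kcal/mol comes to -42.8 kcal/mol; the value computed at B3LYP-D3(BJ)/def2-SVP is -42.9 kcal/mol, 0.1 kcal/mol away, inside the margin.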